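The reacting atoms of the reactant, `Fc1ccccc1[C:8](=[O:7])[SiH3:3]`, lie in one chain: Si3 is bonded to C8, and C8 is double-bonded to O7. C8 is the carbonyl carbon and bears three groups as drawn, namely O7, the silyl group through Si3, and a benzene ring through one ring carbon. The ring carbon next to that point of attachment carries a fluorine atom, ortho to C8. The product as drawn is `Fc1ccccc1[C:8][O:7][SiH3:3]`. The step drawn here, read from left to right, is a 1,2-shift of silicon from carbon to oxygen in an acylsilane.

In the reactant, Si3 carries three hydrogen atoms and has C8 as its fourth neighbour. O7 has C8 as its sole neighbour and is the terminal atom of the carbonyl group. Neither molecule carries a formal charge, and the two are isomers. The changes of the drawn step all lie among the three atoms Si3, C8 and O7. The Si3-C8 bond breaks. The new Si3-O7 bond forms. The C8-O7 bond drops to a single bond. These three atoms make up the whole reacting set: the three hydrogen atoms stay on Si3, the benzene ring stays on C8, and the fluorine stays on its ring carbon, with the ring bonds drawn alike on both sides. New in the product is an oxygen that links two atoms, C8 and Si3, and a C8 that bears two neighbours, the ring carbon and O7, with no hydrogen and no further group drawn on it. Si3 now bears O7 and its three hydrogens.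

On geometries from B3LYP-D3(BJ)/def2-SVP throughout: electronic energies in the gas phase, with barriers from the reactant at its lowest located minimum. Between B3LYP-D3(BJ)/def2-SVP and ωB97M-V/def2-TZVP this step's barrier moves by -7.0 kcal/mol: from 36.6 kcal/mol to 29.6 kcal/mol. That move has a median of -7.1 kcal/mol in its class (81 steps computed alike) and runs from -7.7 kcal/mol to -6.7 kcal/mol in eight of ten: this step lies inside that span. For a next step of this class computed alike: add the class's median to the barrier at B3LYP-D3(BJ)/def2-SVP and allow for 0.6 kcal/mol: in eight of ten or more of these steps the sum lay that near the barrier at ωB97M-V/def2-TZVP. For this step the sum is 29.5 kcal/mol and the barrier at ωB97M-V/def2-TZVP 29.6 kcal/mol: 0.1 kcal/mol apart, within the allowance; taken as it is, the barrier at B3LYP-D3(BJ)/def2-SVP misses that at ωB97M-V/def2-TZVP by 7.0 kcal/mol; this step is itself among the 81 steps counted.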